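Notes for later: one saddle point, several levels. Start with the groups. `C/[N+:7]([O-:1])=[CH:9]/C1CC1` has a methyl group on N7, the negatively charged O1 also on N7, and a cyclopropyl ring on C9, which bears one hydrogen. `C/[CH:2]=[CH:8]/CC#N` has a methyl group on C2 and, on C8, a methylene that carries the cyano group. The whole step as drawn: `C/[N+:7]([O-:1])=[CH:9]/C1CC1.C/[CH:2]=[CH:8]/CC#N>>C[N:7]1[O:1][C@@H:2](C)[C@H:8](CC#N)[C@H:9]1C1CC1`.

As drawn, from left to right, this step is a 1,3-dipolar cycloaddition of a nitrone to an alkene.

Reading across the arrow, C9 bonds to C8 and O1 bonds to C2, so two bonds form. In the same step C9-N7 drops to a single bond and C8-C2 drops to a single bond. The formal charges on N7 and O1 are gone on the right. The drawn product has a ring of five atoms: N7, O1, C2, C8 and C9. The cyclopropyl ring, the cyano group and both methyl groups appear unchanged on the two sides of the arrow, and the nitrogen-oxygen bond stays as drawn.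

The saddle point in these notes has the exo shape. It was optimised at B3LYP-D3(BJ)/def2-SVP in gas phase, as were the minima on both sides, and every other level here is a single point on those geometries. Two things are open. How high is the barrier at this saddle point, and how far does that number differ from level to level? And what reaction energy belongs to each level?

For the bookkeeping: unless something else is named, barriers are counted from the separated molecules and given in electronic energy, in the gas phase, at B3LYP-D3(BJ)/def2-SVP.

Shifts come before the barriers in these notes, taken in the order of the level names. Opening the list, with B3LYP-D3(BJ)/def2-SVP as the reference, B3LYP/6-31G(d)//B3LYP-D3(BJ)/def2-SVP gives a barrier, counted from the separated molecules, that is 10.8 kcal/mol higher, in electronic energy in the gas phase. Next in the list, with B3LYP-D3(BJ)/def2-SVP as the reference, B3LYP-D3(BJ)/def2-TZVP//B3LYP-D3(BJ)/def2-SVP gives a barrier, counted from the separated molecules, that is 6.0 kcal/mol higher, in electronic energy in the gas phase. Last, for the level with a separate name, with B3LYP-D3(BJ)/def2-SVP as the reference, ωB97X-D/6-311+G(d,p)//B3LYP-D3(BJ)/def2-SVP gives a barrier, counted from the separated molecules, that is 5.0 kcal/mol higher, in electronic energy in the gas phase.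

Now the barriers themselves, in the same order of levels. With the saddle point and the minima on both sides kept as optimised at B3LYP-D3(BJ)/def2-SVP, the barrier in electronic energy above the separated molecules in the gas phase comes to 7.4 kcal/mol at B3LYP-D3(BJ)/def2-SVP, 18.2 kcal/mol at B3LYP/6-31G(d), 13.4 kcal/mol at B3LYP-D3(BJ)/def2-TZVP and 12.4 kcal/mol at ωB97X-D/6-311+G(d,p).

Then the other end of the step, again level by level, with the geometry's own level at the head of the list. The calculation gives a -31.1 kcal/mol reaction energy in electronic energy between the separate, relaxed molecules of the two sides at B3LYP-D3(BJ)/def2-SVP in the gas phase. Next stands a -22.2 kcal/mol reaction energy in electronic energy between the separate, relaxed molecules of the two sides at B3LYP/6-31G(d)//B3LYP-D3(BJ)/def2-SVP in the gas phase. After that comes a -22.5 kcal/mol reaction energy in electronic energy between the separate, relaxed molecules of the two sides at B3LYP-D3(BJ)/def2-TZVP//B3LYP-D3(BJ)/def2-SVP in the gas phase. The list closes with a -33.1 kcal/mol reaction energy in electronic energy between the separate, relaxed molecules of the two sides at ωB97X-D/6-311+G(d,p)//B3LYP-D3(BJ)/def2-SVP in the gas phase.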